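Look at what sits on the reacting atoms in `FC(F)(F)[C:3]([CH:4]=[CH2:5])=[O:2].C1CO[CH:1]=[CH:6]C1>>FC(F)(F)[C:3]1=[CH:4][CH2:5][C@@H:1]2OCCC[C@@H:6]2[O:2]1`. On the left you have an open chain. C3 is a carbonyl carbon, double-bonded to O2, and it carries the trifluoromethyl group on one side and C4 on the other. C4 bears one hydrogen and is double-bonded to C5, a methylene end. So O2, C3, C4 and C5 stand in a row of four atoms, with two double bonds joined by the single bond C4-C3.

And the other partner? It is a six-membered ring with one oxygen, and its only double bond is C1-C6. What sits on those two carbons? Each bears one hydrogen, C1 carries the ring oxygen directly, and C6 carries a ring methylene group. The two ends of that double bond are therefore different, and you should keep track of which is which.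

Now go to the right-hand side. Which atoms have found new neighbours? C5 is bonded to C1, and O2 is bonded to C6, so C5-C1 forms and O2-C6 forms. Walk along the chain next. C3-O2 drops to a single bond, and O2 is now a ring oxygen. C4-C3 rises to a double bond, so the trifluoromethyl group sits on a ring alkene carbon. C5-C4 drops to a single bond, and C5 is a ring methylene group. In the old ring, C1-C6 drops to a single bond.

What has appeared? C3, C4, C5, C1, C6 and O2 close a new ring, and it shares C1-C6 with the old one. At the saddle point the reacting atoms form a ring of six atoms, and the shape is endo.

How high is the barrier for this step?

Energies are electronic, at B3LYP-D3(BJ)/def2-SVP; the barrier is counted from the complex of the two partners; each number in a solvent rests on single points at the gas-phase geometries and is set against the gas phase; 0.5 kcal/mol or less counts as about the same. The calculation finds a barrier of 22.2 kcal/mol in the gas phase. Acetonitrile lowers the barrier by 0.5 kcal/mol in the conductor-like model and lowers it by 0.7 kcal/mol in SMD: the first counts as about the same as in the gas phase. Toluene lowers the barrier by 0.3 kcal/mol in the conductor-like model and lowers it by 0.5 kcal/mol in SMD: both count as about the same as in the gas phase. Acetonitrile and toluene leave the barrier about where the other does, 0.2 kcal/mol apart, both in the conductor-like model. Charges are IAO charges. The labelled atoms are C1, C3, C4, C5, C6 and O2 as drawn: at them C5-C1 and O2-C6 form, C4-C3 rises to a double bond, and C5-C4, C3-O2 and C1-C6 each drop to a single bond. At the transition state the labelled atoms bear 0.13 e less charge, signs aside, than at the reactant end of the path. Take 100 steps computed alike whose labelled atoms bear over 0.10 e less charge, signs aside, at the transition state: acetonitrile in the conductor-like model lowers the barrier in 31 of them, leaves it about the same in 35 and raises it in 34; this step is among the 35 with about the same barrier; in SMD acetonitrile lowers this step's barrier.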